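`CC(=O)/[CH:4]=[N+:1](/C)[O-:7].N#CC[CH:3]=[CH2:2]>>CC(=O)[C@@H:4]1[N:1](C)[O:7][C@H:3](CC#N)[CH2:2]1`

`CC(=O)/[CH:4]=[N+:1](/C)[O-:7].FC(F)(F)C(F)(F)[CH:3]=[CH2:2]>>CC(=O)[C@H:4]1[N:1](C)[O:7][C@@H:3](C(F)(F)C(F)(F)F)[CH2:2]1`

Read from left to right, both reactions drawn here are of one class: each is a 1,3-dipolar cycloaddition of a nitrone to an alkene.

One group is swapped, the group on C3, and nothing else in the drawing differs. In the cyanomethyl member that group is a methylene carrying a cyano group; in the pentafluoroethyl member it is a two-carbon chain whose carbon on C3 bears two fluorines and whose end carbon bears three. Either way the group sits directly on a reacting atom, one that gains a bond. The partner is one nitrone in both members: C4 carries one hydrogen and an acetyl group and is double-bonded to N1, N1 carries a methyl group and a formal positive charge, and O7 on N1 carries a formal negative charge. The alkene is terminal: C2 is the methylene end, C3 the inner carbon. Two bonds form in each reaction: C4-C2 and O7-C3. Nothing is cut through as drawn: C4-N1 drops to a single bond and C2-C3 drops to a single bond. N1 and O7 stay joined, and the formal charges are gone from the drawing of the product. Each product is a neutral five-membered ring, an isoxazolidine, running O7, N1, C4, C2, C3. The ring keeps the methyl group on N1, the acetyl group on C4 and, on C3, the cyanomethyl or pentafluoroethyl group.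

Both levels use one set of geometries, optimised at B3LYP-D3(BJ)/def2-SVP; for either member a barrier is the height above the separated molecules; at 1.0 kcal/mol or less a gap counts as too close to call; every barrier below is an electronic energy in the gas phase. For the cyanomethyl member the barrier at B3LYP-D3(BJ)/def2-SVP is 8.1 kcal/mol, for the pentafluoroethyl member it is 6.3 kcal/mol, a gap of 1.8 kcal/mol with the pentafluoroethyl member as the lower. The cyanomethyl member comes to a barrier of 12.5 kcal/mol at B3LYP-D3(BJ)/def2-TZVP, the pentafluoroethyl member to one of 13.6 kcal/mol: the cyanomethyl member has the lower barrier, by 1.1 kcal/mol. Going from B3LYP-D3(BJ)/def2-SVP to B3LYP-D3(BJ)/def2-TZVP, the barrier of the cyanomethyl member moves by +4.4 kcal/mol, that of the pentafluoroethyl member by +7.3 kcal/mol; with its sign, as the pentafluoroethyl member's barrier less the cyanomethyl member's, the gap reads -1.8 kcal/mol and then +1.1 kcal/mol: a move of 2.9 kcal/mol. Taking the counted pairs of the class together, 348 pairs of 443 reactions, a gap moves by 0.5 kcal/mol in the median where a barrier moves by 5.6 kcal/mol (sizes alone), and by 1.0 kcal/mol or less in eight pairs of ten; 252 of the pairs have a gap that is called at B3LYP-D3(BJ)/def2-SVP: at B3LYP-D3(BJ)/def2-TZVP the order is kept in 223 of these, turned round in 2 and too close to call in 27; this pair is one of those counted. With a further pair of the class in view, the gap at B3LYP-D3(BJ)/def2-TZVP is usually found within 1.0 kcal/mol of the gap at B3LYP-D3(BJ)/def2-SVP; against a gap's 0.5 kcal/mol, a barrier's own median move is 5.6 kcal/mol: twice as much or more; how true either level is lies outside these numbers. Here the gap moves by 2.9 kcal/mol, which is beyond the allowance of 1.0 kcal/mol; and the order is turned round: the lower barrier is the pentafluoroethyl member's at B3LYP-D3(BJ)/def2-SVP and the cyanomethyl member's at B3LYP-D3(BJ)/def2-TZVP.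

How often such an estimate holds was counted on some computed cases of the class; for further cases it may hold less often.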